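How do I read this step from its structures, atom by atom?

Start with what sits at the reacting atoms in `C[CH:3]=[N+:1]=[N-:4].C[C:8](C)=[S:7]>>C[C@@H:3]1[N:1]=[N:4][C:8](C)(C)[S:7]1`: C3 carries one methyl group and one hydrogen, and C8 carries two methyl groups. As drawn, from left to right, this step is a 1,3-dipolar cycloaddition of a diazo compound to a thiocarbonyl group. On the left stand two molecules. Diazoethane has C3 doubly bonded to N1 and N1 doubly bonded to N4, with a formal plus charge on N1 and a formal minus charge on N4. Thioacetone has C8 doubly bonded to S7. On the right stands one molecule, a ring of five atoms in the order C3, N1, N4, C8, S7. Two bonds are new: C3-S7 forms, joining the carbon end of the diazo group to sulfur, and N4-C8 forms, joining the terminal nitrogen to the thiocarbonyl carbon. C3-N1 drops to a single bond, and S7-C8 drops to a single bond. The product carries no formal charges. C3 is a stereocentre in the product as drawn.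

One set of geometries, optimised at B3LYP-D3(BJ)/def2-SVP, serves both levels; electronic energies in the gas phase are used throughout; by reaction energy is meant the difference between the separate, relaxed molecules of the two sides. For this step the calculation gives a reaction energy of -32.8 kcal/mol at B3LYP-D3(BJ)/def2-SVP and of -38.7 kcal/mol at ωB97M-V/def2-TZVP: the reaction energy shifts by -5.9 kcal/mol. Over 71 counted steps of this class, the shift has its median at -5.2 kcal/mol; -6.2 kcal/mol to -4.2 kcal/mol holds eight of ten; this step is among those counted and lies inside that span. On a further step of the class, the estimate of the reaction energy at ωB97M-V/def2-TZVP is the value at B3LYP-D3(BJ)/def2-SVP less 5.2 kcal/mol, allowing 1.0 kcal/mol, as far as that span reaches from the median; such a margin covers the move from one level to the other and says nothing of the error left at the second. Applied to this step, the rule turns -32.8 kcal/mol into -38.0 kcal/mol (less 5.2 kcal/mol), where ωB97M-V/def2-TZVP gives -38.7 kcal/mol; the difference, 0.7 kcal/mol, is inside the margin.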